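`c1ccc([C@H:6]([CH:3]=[CH2:5])[S:2][C:1]#[N:4])nc1`

Three groups and one hydrogen sit on the stereocentre C6 of the reactant in `c1ccc([C@H:6]([CH:3]=[CH2:5])[S:2][C:1]#[N:4])nc1>>c1ccc(/[CH:6]=[CH:3]\[CH2:5][N:4]=[C:1]=[S:2])nc1`: a pyridine ring, joined through the ring carbon next to the ring nitrogen; a vinyl group, with C3 bonded to C6 and C5 as its methylene end; and a thiocyanate group, in which S2 is bonded to C6 and carries the cyano group of C1 and N4. The step drawn here, read from left to right, is a [3,3]-sigmatropic rearrangement of an allylic cyanate or thiocyanate to an isocyanate or isothiocyanate. The N4-C5 bond forms and the S2-C6 bond breaks. At the saddle point the reacting atoms form a ring of six atoms, made up of C6, S2, C1, N4, C5 and C3. C1-S2 rises to a double bond, and the triple bond N4-C1 becomes a double bond, which places an isothiocyanate group on C5. C6-C3 rises to a double bond and C3-C5 drops to a single bond. The product carries the pyridine ring on C6 and the methylene carbon C5 on C3, drawn cis across the C6-C3 double bond. C6 is a stereocentre in the reactant alone. As its zero a barrier has the reactant at its lowest located minimum; one level serves throughout, B3LYP-D3(BJ)/def2-SVP, and the energies are electronic; no structure was relaxed in a solvent model: each such model acts on the gas-phase geometries as they are. This step's barrier stands at 13.4 kcal/mol in a conductor-like polarizable continuum model of acetonitrile and at 12.2 kcal/mol in the SMD (solvation model based on density) continuum model of acetonitrile: the change of model shifts the barrier by -1.2 kcal/mol. Looking at all 384 counted steps of this class, the barrier shifts by a median of -0.7 kcal/mol, in eight of ten steps by -1.3 kcal/mol to -0.3 kcal/mol; this step, itself counted, lies within that span. When a further step of the class is taken up, the estimate of the barrier in the SMD model of acetonitrile is the value in the conductor-like model of acetonitrile less 0.7 kcal/mol, plus or minus 0.6 kcal/mol (so far does the span reach from its median); that margin is on the change of model alone; the margin of this class is larger than half of its median shift (0.6 kcal/mol against 0.7 kcal/mol): in eight of ten counted steps the barrier shifts the same way, by -1.3 kcal/mol at one end and -0.3 kcal/mol at the other. For the step at hand, 13.4 kcal/mol less 0.7 kcal/mol gives 12.7 kcal/mol, beside 12.2 kcal/mol computed in the SMD model of acetonitrile, a distance of 0.5 kcal/mol, inside the margin; without the 0.7 kcal/mol of the rule the gap is 1.2 kcal/mol. On the same geometries the more reliable ωB97M-V/def2-TZVP puts this step's gas-phase barrier 11.4 kcal/mol higher than B3LYP-D3(BJ)/def2-SVP does.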